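Which bonds have to be made and broken in this step, `C[C:4]([CH3:1])=[CH:2][C-:5](C)[N+:3]#[C:10]c1ccncc1>>C[C:4](=[CH2:1])/[CH:2]=[C:5](C)\[N:3]=[CH:10]\c1ccncc1`, and what sits at the atoms that react?

The bond to be made is H1-C10, and the bond to be broken is H1-C1. The step drawn here, read from left to right, is a [1,6] shift of hydrogen from a methyl group, cis to the dipole on the far carbon of the vinyl group, to the nitrile carbon of a C-vinyl nitrile ylide, giving a 2-azatriene. Let us take the reactant atom by atom. C1 is a methyl carbon on C4, and H1 is one of its three hydrogens. C4 also carries a second methyl group and is drawn with a double bond to C2, which bears one hydrogen. C2 is joined to C5, the carbon with the formal negative charge, and C5 carries a methyl group and N3. N3 has the formal positive charge and a triple bond to C10. C10 has no hydrogen in the reactant, and its other neighbour is a pyridine ring, attached through the ring carbon opposite the ring nitrogen. H1 passes from C1 to C10, and the product is drawn with no formal charges. C1-C4 rises to a double bond, with C1 as a methylene end. C4-C2 drops to a single bond. C2-C5 rises to a double bond. N3 is drawn with a double bond to C10, which bears the former H1 beside the pyridine ring.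

Nothing was optimised in a solvent model: the gas-phase geometries are kept, and the energy in such a model is computed on them as they are; the level is B3LYP-D3(BJ)/def2-SVP throughout, and the kind of energy is electronic; barriers are heights above the reactant at its lowest located minimum. This step's barrier is 12.1 kcal/mol in a conductor-like polarizable continuum model of acetonitrile and 12.7 kcal/mol in the SMD (solvation model based on density) continuum model of acetonitrile: the change of model shifts the barrier by +0.6 kcal/mol. In the class as counted, 166 steps, the shift of the barrier has +0.6 kcal/mol as its median and +0.5 kcal/mol to +0.8 kcal/mol as the span of eight in ten; this step, itself not counted, lies within that span. With a further step of the class in view, the estimate of the barrier in the SMD model of acetonitrile is the value in the conductor-like model of acetonitrile plus 0.6 kcal/mol; that estimate has a margin of 0.2 kcal/mol (so far does the span reach from its median); such a margin leaves each model's own error aside. Put to this step, the rule gives 12.1 kcal/mol plus 0.6 kcal/mol, or 12.7 kcal/mol: to the tenth the barrier computed in the SMD model of acetonitrile; had nothing been added, 0.6 kcal/mol would lie between the two.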